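Look at what sits around the reacting atoms in `COc1ccc([N+:9]([CH-:5][C:2](C)=[CH2:8])=[CH2:6])cc1>>COc1ccc([N:9]2[CH:5]=[C:2](C)[CH2:8][CH2:6]2)cc1`. N9 carries a phenyl ring with a methoxy group para to the nitrogen, and two carbons besides: C6, a bare methylene end joined to N9 by a double bond, and C5, a carbon with one hydrogen. C5 is bonded to C2, which bears a methyl group and is double-bonded to C8, the other bare methylene end. The starting material is an open chain of five atoms, C6, N9, C5, C2 and C8, with a formal positive charge on N9 and a formal negative charge on C5. The two methylene ends meet: C6-C8 forms and closes the chain on itself. In the same step N9-C6 drops to a single bond, C2-C8 drops to a single bond, and C5-C2 rises to a double bond. The product has a new five-membered ring that holds one nitrogen and one carbon-carbon double bond. In it C6 and C8 stand side by side as two ring methylene groups, and neither N9 nor C5 bears a charge. This reaction's class has a card (the numbers of one class's reactions, counted together), which rests on 49 reactions of our own computing; each is, as drawn, a 1,5-electrocyclisation of a C-vinyl azomethine ylide; without exception they start from an N-methyl azomethine ylide with a CH2 end and a 1-substituted vinyl group on its other carbon, or an azomethine ylide with a CH2 end and a prop-1-en-2-yl group on its other carbon and a carbon group on nitrogen. Electronic energies throughout, at ωB97M-V/def2-TZVP//B3LYP-D3(BJ)/def2-SVP in the gas phase; barriers are measured from the minimum at the reactant end of the path. With 8.8 kcal/mol as their median, eight of ten of the card's barriers fall between 7.5 kcal/mol and 10.5 kcal/mol. The card checks itself: one member is left out and estimated by the median of the rest, and so each in turn; the mean miss is 1.0 kcal/mol, and for 88% of the members the estimate comes within two kcal/mol. The other members' median gives this reaction 8.8 kcal/mol. The barrier that the calculation finds for this reaction is 8.4 kcal/mol. Of the card's barriers eight in ten fill a range, and this one lies inside it. Estimate and calculation lie 0.4 kcal/mol apart, the estimate too high; on the mean the card errs by 1.0 kcal/mol, so this miss is the smaller. At the saddle point, C6-C8: between 2.43 Å and 2.54 Å in eight of ten of the card's reactions, 2.50 Å by the card's estimate, 2.50 Å in the calculation.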